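Of the bonds to be made and broken, the drawing `FC(F)c1cn[c:5]([N:4]=[N+:2]=[N-:6])[n:7]c1>>FC(F)c1cn[c:5]2[n:4][n:2][n:6][n:7]2c1` holds one: N7-N6, which forms. The step drawn here, read from left to right, is an azide-tetrazole ring closure. The reactant is a pyrimidine, a six-membered ring with two nitrogen atoms, N7 and an unlabelled one, both bonded to C5. C5 carries the azide group, a chain of three nitrogen atoms in the sequence N4, N2, N6, with a formal positive charge on N2 and a formal negative charge on N6. Across the ring from C5 stands the ring carbon that bears the difluoromethyl group. The new bond N7-N6 joins the end atom of the chain to the ring nitrogen, so a five-membered ring closes from C5, N4, N2, N6 and N7. This ring shares the C5-N7 bond with the six-membered ring, and N7 then has three ring bonds. The product carries four nitrogen atoms in the new ring, and its drawing has lost both formal charges. N2-N6, drawn double in the azide group, is a ring bond in the product. C5-N4, drawn single in the reactant, gains double-bond character.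
Every structure stays as optimised in the gas phase; a solvent model changes the energy alone; every barrier is taken from the reactant at its lowest located minimum; the barriers told here are electronic energies, all at B3LYP-D3(BJ)/def2-SVP. In the gas phase this step's barrier is 25.1 kcal/mol; in a conductor-like polarizable continuum model of toluene it is 24.1 kcal/mol: the change of medium shifts the barrier by -1.0 kcal/mol. In the class as counted, 414 steps, the median shift of the barrier is -0.6 kcal/mol; eight of ten lie between -0.9 kcal/mol and -0.2 kcal/mol; this step belongs to those counted and lies below that span. Should a further step of the class come up, take 0.6 kcal/mol off the value in the gas phase, and the result estimates that step's barrier in the conductor-like model of toluene, in most cases within 0.4 kcal/mol, the span's greatest distance from the median; the margin tells how well the one medium's barrier can stand in for the other's, nothing on the continuum model's accuracy; more than half of the median shift is margin here (0.4 kcal/mol of 0.6 kcal/mol): the direction carries to a further step, the size much less so. On the present step 25.1 kcal/mol less 0.6 kcal/mol comes out at 24.5 kcal/mol; in the conductor-like model of toluene the calculation finds 24.1 kcal/mol, so that 0.4 kcal/mol lies between the two, inside the margin; the barrier in the gas phase, left as it is, lies 1.0 kcal/mol from the value computed in the conductor-like model of toluene; a step past the span's end nearer the median may still be inside the margin, which goes by the longer side.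

How often such an estimate holds was counted on some computed cases of the class; for further cases it may hold less often.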